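`CC(=O)c1ccc([c:8]c1OC[CH:5]=[CH2:4])N(Cc1ccc(C(=O)O)cc1OC)Cc1ccccc1`

The bonds at stake are C4-C8 and C4-C5, in this step: `CC(=O)c1ccc([c:8]c1OC[CH:5]=[CH2:4])N(Cc1ccc(C(=O)O)cc1OC)Cc1ccccc1>>c1ccccc1CN(c1ccc(C(C)=O)c2[c:8]1[CH2:4][CH:5]CO2)Cc1c(cc(C(O)=O)cc1)OC`

C4-C8 forms, and no bond breaks. C4-C5 turns into a single bond. In the product C5 bears the unpaired electron.

As drawn, the step is a six-membered ring closure by an aryl radical onto an allyl group.

Which groups stand next to the reacting atoms? C8 is the ring carbon drawn without a hydrogen. One of its neighbours bears the nitrogen, which also carries two benzylic groups. The other neighbour bears the ether oxygen of the allyl group, and the acetyl group sits on the next ring carbon along. C4 is the terminal methylene of the allyl group. C5 is its inner carbon, joined to the methylene on the oxygen.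

What does the double bond measure on each side of the step? The calculation yields a C4-C5 length of 1.32 Å at the path's reactant end and a C4-C5 distance of 1.49 Å at the product end.

How far apart are the reacting atoms at the transition state, and how long is the double bond there? The optimised structure shows C4-C8 of length 2.33 Å at the saddle and a C4-C5 distance of 1.34 Å at the transition state. For the new bond, the product geometry gives a C4-C8 length of 1.51 Å at the path's product end.

How high is the barrier? For the energies, values are gas-phase free energy (low modes treated after Grimme, at 298 K and 1 atm), measured from the path's first minimum. Both geometries and energies are those of OrbMol v2, which is a neural network potential. This step has a barrier of 9.1 kcal/mol. The barrier is that of a single starting conformer.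

And where does the step finish? The calculation arrives at a reaction energy of -33.2 kcal/mol, from one end of the path to the other. The potential stands in for ωB97M-V/def2-TZVPD.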